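`C[C:4]1(C)[CH2:9][N:3](c2ccc(C(F)(F)F)cc2)[C:7]1=O`

Two bonds have to break, C4-C7 and C9-N3, in the reaction as drawn: `C[C:4]1(C)[CH2:9][N:3](c2ccc(C(F)(F)F)cc2)[C:7]1=O>>C[C:4](C)=[CH2:9].O=[C:7]=[N:3]c1ccc(C(F)(F)F)cc1`. The step drawn here, read from left to right, is a [2+2] cycloreversion of a beta-lactam to an alkene and an isocyanate.

The reactant `C[C:4]1(C)[CH2:9][N:3](c2ccc(C(F)(F)F)cc2)[C:7]1=O` holds a four-membered ring of C4, C9, N3 and C7. C4 carries two methyl groups, C9 is a methylene carbon, C7 is the carbonyl carbon, and N3 carries a phenyl ring with a trifluoromethyl group para to the nitrogen. Both breaking bonds are ring bonds. They stand opposite each other in the ring, with C4-C9 on one of the remaining sides and N3-C7 on the other. Cutting both gives two molecules. C4 and C9 belong to the alkene `[CH2:9]=[C:4](C)C`, in which C4-C9 rises to a double bond. N3 and C7 belong to the isocyanate `O=[C:7]=[N:3]c1ccc(C(F)(F)F)cc1`, in which N3-C7 rises to a double bond, C7 keeps its oxygen and N3 keeps its aryl group.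

The path can now be followed from the reactant end. Unless something else is named, barriers are counted from the minimum at the reactant end of the path and given in electronic energy, in the gas phase, at B3LYP-D3(BJ)/def2-SVP. The bond orders are of Wiberg's kind, in the IAO basis and the charges are IAO charges. The bonds to watch are C4-C7 and C9-N3, and in the calculation the point at 3% of the stretch of the path in which the bonds change has an electronic energy at B3LYP-D3(BJ)/def2-SVP in the gas phase of 25.8 kcal/mol above the minimum at the reactant end of the path, with 1.53 Å for C4-C7 (bond order 0.90), 1.72 Å for C9-N3 (0.87).

Where does the transition state lie? The transition state lies at 65% of the stretch of the path in which the bonds change. For this saddle point the calculation finds a barrier of 57.3 kcal/mol above the minimum at the reactant end of the path, in electronic energy at B3LYP-D3(BJ)/def2-SVP in the gas phase. Right beside it stands a barrier of 60.1 kcal/mol above the minimum at the reactant end of the path, in electronic energy at ωB97M-V/def2-TZVP//B3LYP-D3(BJ)/def2-SVP in the gas phase.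

How far have the two breaking bonds come at this saddle point? The two breaking bonds have made 65% of their change in bond order at the transition state, on average: by that measure (under 40% early, over 60% late) it is late; where it lies on the way, in per cent of the stretch, is another measure.

Do C4-C7 and C9-N3 change together or one after the other? Along the path C9-N3 changes before C4-C7.

At which place in the stretch does each of the two bonds reach the middle of its change? C9-N3 reaches half of its change at 48% of the stretch of the path in which the bonds change, and C4-C7 reaches half of its change at 65% of that stretch.

Which of the two stands further along at the transition state? C9-N3 is further along than C4-C7 at the transition state.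

The two ring bonds C4-C7 and C9-N3 come up once more, and in the calculation the point at 98% of the stretch of the path in which the bonds change has an electronic energy at B3LYP-D3(BJ)/def2-SVP in the gas phase of 44.3 kcal/mol above the minimum at the reactant end of the path, with 2.30 Å for C4-C7 (bond order 0.09), 2.43 Å for C9-N3 (0.01). From the point at 98% of that stretch the energy has 30.4 kcal/mol yet to fall to the minimum at the product end of the path. For the whole step the calculation has a reaction energy that comes to 13.9 kcal/mol between the minima at the two ends of the path, in electronic energy at B3LYP-D3(BJ)/def2-SVP in the gas phase.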